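The question is which bonds change in the step `COCc1cc[c:1]([O:8][C:4](OC)=[S:2])cc1>>COCc1cc[c:1]([S:2][C:4](OC)=[O:8])cc1`, what barrier the calculation gives for it, and what margin belongs on a further step of its class. On the left, a six-membered carbon ring carries two groups para to each other: a methoxymethyl group, and at C1 the oxygen O8. O8 links C1 to C4, the carbon of a thiocarbonyl group. C4 bears three atoms: O8, the doubly bonded sulfur S2, and the oxygen of a methoxy group. As drawn, from left to right, this step is a 1,3 shift of an aryl group from oxygen to sulfur in O-aryl thiono compounds. The four reacting atoms form the chain C1, O8, C4, S2, and the reactant has no bond between the two ends of that chain. C1 is a ring carbon with two ring neighbours and no hydrogen. S2 is a terminal atom, bonded to C4 alone. In the step, C1-S2 forms and C1-O8 breaks. O8-C4 rises to a double bond, and C4-S2 drops to a single bond. What is new in the product `COCc1cc[c:1]([S:2][C:4](=[O:8])OC)cc1` is the link from the ring: C1 now bears S2, S2 joins C1 to C4, and O8 is a carbonyl oxygen on C4. The two barriers told here count from the reactant at its lowest located minimum; in this class one molecule passes through the saddle point; all at B3LYP-D3(BJ)/def2-SVP, geometries and harmonic frequencies too, as an ideal gas at 298.15 K and 1 atm. Three terms lead from the electronic barrier to the free energy of activation: zero-point energy, thermal enthalpy, and minus the temperature times the entropy, each as a change. This step has an electronic barrier of 44.3 kcal/mol; in free energy it stands at 43.3 kcal/mol: a correction of -1.0 kcal/mol. Four in five of 253 counted steps of the class show a correction from -1.8 kcal/mol to -0.4 kcal/mol, median -1.1 kcal/mol; this step's correction lies inside that range. The electronic barrier of a further step, lowered by 1.1 kcal/mol, estimates the barrier in free energy; the margin, 0.7 kcal/mol, was enough for at least four in five counted steps. 44.3 kcal/mol less 1.1 kcal/mol leaves 43.2 kcal/mol; computed: 43.3 kcal/mol; the gap, 0.1 kcal/mol, lies inside the margin.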